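Three bonds change in `CC(C)(C)C[C:6]#[CH:2].C[B:5](C)[Cl:3]>>CC(C)(C)C/[C:6](=[CH:2]/[B:5](C)C)[Cl:3]`: C2-B5 forms, C6-Cl3 forms, B5-Cl3 breaks. As drawn, from left to right, this step is a haloboration of an alkyne, boron and the halogen adding to one side over four centres. I read the drawing carefully. C2 is the terminal alkyne carbon and still carries its hydrogen. C6 carries the chain that ends in a tert-butyl group. B5 carries two methyl groups and the chlorine. C2-C6 is drawn triple on the left and double on the right. On the right, boron is bonded to C2 and chlorine to C6. Two molecules enter and one leaves.

Now my questions. How high is the saddle point? Which kind of energy do I quote? From which zero do I count? I fix the convention now: what follows is electronic energy at ωB97M-V/def2-TZVP on geometries from B3LYP-D3(BJ)/def2-SVP in the gas phase, with each barrier counted from the separated molecules, wherever nothing else is named. In the calculation, the climb to the saddle point is a barrier of 15.6 kcal/mol at ωB97M-V/def2-TZVP//B3LYP-D3(BJ)/def2-SVP in the gas phase, in electronic energy, above the separated molecules.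

That is one number. I keep the same saddle point and the same zero, and I change the kind of energy, one step at a time. With zero-point energy the calculation has a barrier of 16.6 kcal/mol at ωB97M-V/def2-TZVP//B3LYP-D3(BJ)/def2-SVP in the gas phase, in electronic energy with zero-point energy, above the separated molecules. Enthalpy is next, and I write down a barrier of 15.9 kcal/mol at ωB97M-V/def2-TZVP//B3LYP-D3(BJ)/def2-SVP in the gas phase, in enthalpy, above the separated molecules.

The free energy of activation is the Gibbs free energy of the transition state minus that of its starting point, at a given temperature and standard state. I take that quantity with every mode harmonic and get a barrier of 29.4 kcal/mol at ωB97M-V/def2-TZVP//B3LYP-D3(BJ)/def2-SVP in the gas phase, in free energy (harmonic, 1 atm), above the separated molecules. Low modes get the treatment after Grimme, which brings me to a barrier of 30.0 kcal/mol at ωB97M-V/def2-TZVP//B3LYP-D3(BJ)/def2-SVP in the gas phase, in free energy (low modes after Grimme, 1 atm), above the separated molecules. The standard state is my last switch. For harmonic modes I note a barrier of 27.5 kcal/mol at ωB97M-V/def2-TZVP//B3LYP-D3(BJ)/def2-SVP in the gas phase, in free energy (harmonic, 1 M), above the separated molecules. For the Grimme treatment I note a barrier of 28.1 kcal/mol at ωB97M-V/def2-TZVP//B3LYP-D3(BJ)/def2-SVP in the gas phase, in free energy (low modes after Grimme, 1 M), above the separated molecules.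

All of these belong to one saddle point. Now the zero. The two partners also form a complex, a minimum at the reactant end of the path. That gives me a second starting point. I go back to electronic energy and find a barrier of 19.6 kcal/mol at ωB97M-V/def2-TZVP//B3LYP-D3(BJ)/def2-SVP in the gas phase, in electronic energy, above the complex of the two partners. Enthalpy gives a barrier of 18.8 kcal/mol at ωB97M-V/def2-TZVP//B3LYP-D3(BJ)/def2-SVP in the gas phase, in enthalpy, above the complex of the two partners. Harmonic free energy gives a barrier of 24.2 kcal/mol at ωB97M-V/def2-TZVP//B3LYP-D3(BJ)/def2-SVP in the gas phase, in free energy (harmonic, 1 atm), above the complex of the two partners. Free energy with the Grimme treatment gives a barrier of 22.4 kcal/mol at ωB97M-V/def2-TZVP//B3LYP-D3(BJ)/def2-SVP in the gas phase, in free energy (low modes after Grimme, 1 M), above the complex of the two partners.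

How far apart do the two zeros lie? Counted from the complex of the two partners the barrier in electronic energy at B3LYP-D3(BJ)/def2-SVP in the gas phase is 5.3 kcal/mol higher than counted from the separated molecules. The depth of the complex is no sharp number here: in a double-zeta basis close partners borrow each other's basis functions, and that lowers both the complex and the transition state by a few kcal/mol against the separated molecules.

Where does the step lead? It ends at `CB(C)/C=C(\Cl)CC(C)(C)C`. The step shows a reaction energy of -6.2 kcal/mol at B3LYP-D3(BJ)/def2-SVP in the gas phase, in electronic energy, between the minima at the two ends of the path. The step has a reaction energy of -3.9 kcal/mol at ωB97M-V/def2-TZVP//B3LYP-D3(BJ)/def2-SVP in the gas phase, in electronic energy, between the minima at the two ends of the path.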